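The bonds to be made and broken between the labelled atoms can be read from the reaction `Clc1ccc([C:1]([CH:2]=[C:10]=[O:8])=[O:9])cc1.CO[C:5]#[CH:6]>>CO[c:5]1[o:9][c:1](-c2ccc(Cl)cc2)[cH:2][c:10](=[O:8])[cH:6]1`. As drawn, from left to right, this step is a [4+2] cycloaddition of an alpha-oxoketene with an alkyne to a 4H-pyran-4-one. Two bonds form, O9-C5 and C10-C6, and no bond breaks; each of the other drawn changes is a change of bond order. The ketene `[O:8]=[C:10]=[CH:2][C:1](=[O:9])c1ccc(Cl)cc1` has a chain that runs from the carbonyl carbon C1 through C2 to the ketene carbon C10. C1 bears the para-chlorophenyl ring and is double-bonded to O9. C2 bears one hydrogen and is double-bonded to C10, and C10 is also double-bonded to O8, which gives C10 two cumulated double bonds and no hydrogen. The atoms O9, C1, C2 and C10 make up the four-atom component of the cycloaddition, with O9 and C10 as its ends. The alkyne `[CH:6]#[C:5]OC`, methoxyacetylene, is the two-atom component. C5 bears the methoxy group through its oxygen, C6 bears one hydrogen, and a triple bond joins the two carbons. As drawn, O9-C5 links the ketone oxygen to the methoxy-bearing carbon, and C10-C6 links the ketene carbon to the hydrogen-bearing carbon. The product `CO[c:5]1[cH:6][c:10](=[O:8])[cH:2][c:1](-c2ccc(Cl)cc2)[o:9]1` has a new ring of six atoms: O9, C5, C6, C10, C2 and C1. In it, C1-C2 rises to a double bond, O9-C1 and C2-C10 each drop to a single bond, and C5-C6 drops to a double bond. O9 is now the ring oxygen between C1 and C5, and C10 bears O8 as a ring carbonyl group. C1 retains the aryl ring, C5 the methoxy group, and C2 and C6 one hydrogen each. Electronic energies in the gas phase, barriers from the separated molecules; both levels on geometries from B3LYP-D3(BJ)/def2-SVP. Between M06-2X/def2-TZVP and ωB97M-V/def2-TZVP this step's barrier moves by -0.3 kcal/mol: from 9.8 kcal/mol to 9.5 kcal/mol. Eight of ten of the 47 steps of its class computed alike show a move between -1.6 kcal/mol and -0.2 kcal/mol, with a median of -0.8 kcal/mol: this step lies inside that span. What to allow for on a next step of this class computed alike: 0.8 kcal/mol around the barrier at M06-2X/def2-TZVP with the class's median added, as in eight of ten or more of these steps. Tried on this step: 9.0 kcal/mol expected, 9.5 kcal/mol found at ωB97M-V/def2-TZVP: off by 0.5 kcal/mol, inside the allowance.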